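Start from the drawing: `FC(F)(F)/[CH:2]=[CH:3]/[CH:6]=[CH2:4].c1cc(C[CH:8]=[O:1])co1>>FC(F)(F)[C@@H:2]1[CH:3]=[CH:6][CH2:4][C@H:8](Cc2ccoc2)[O:1]1`. In the diene `[CH2:4]=[CH:6]/[CH:3]=[CH:2]/C(F)(F)F`, C2 carries the trifluoromethyl group, C3 and C6 carry only hydrogen, and C4 is the bare methylene end. In the aldehyde `[O:1]=[CH:8]Cc1ccoc1`, C8 is the carbonyl carbon, with a hydrogen and a methylene link to a furan ring, and O1 is the carbonyl oxygen. The drawn changes are plain. C4-C8 forms, joining the methylene end to the carbonyl carbon, and C2-O1 forms, joining the carbon with the trifluoromethyl group to the oxygen. C3-C2 drops to a single bond, C4-C6 drops to a single bond, C8-O1 drops to a single bond, and C6-C3 rises to a double bond. The product `FC(F)(F)[C@@H:2]1[CH:3]=[CH:6][CH2:4][C@H:8](Cc2ccoc2)[O:1]1` is drawn with a ring of six atoms, running O1, C2, C3, C6, C4, C8, so the trifluoromethyl group and the furan-bearing methylene sit on the two ring carbons flanking O1.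

As drawn, from left to right, this step is a hetero-Diels-Alder reaction of a diene with a heterodienophile.

The saddle point and the minima on both sides were optimised at B3LYP-D3(BJ)/def2-SVP in gas phase, and every other level is a single point on those geometries. At the saddle point the reacting atoms form a ring of six atoms, and the shape is endo. What does each other level do to the barrier of this one saddle point? What barrier stands at each level, and what reaction energy?

Unless something else is named, an energy here is an electronic energy at B3LYP-D3(BJ)/def2-SVP in the gas phase and a barrier is counted from the separated molecules.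

Shifts come first. With the functional kept and the basis set changed, in electronic energy in the gas phase, the change from B3LYP-D3(BJ)/def2-SVP to B3LYP-D3(BJ)/6-31G(d)//B3LYP-D3(BJ)/def2-SVP lowers the barrier, counted from the separated molecules, by 1.1 kcal/mol. With functional and basis set both changed, in electronic energy in the gas phase, the change from B3LYP-D3(BJ)/def2-SVP to M06-2X/6-311+G(d,p)//B3LYP-D3(BJ)/def2-SVP raises the barrier, counted from the separated molecules, by 5.0 kcal/mol. For the remaining level, in electronic energy in the gas phase, the change from B3LYP-D3(BJ)/def2-SVP to ωB97M-V/def2-TZVP//B3LYP-D3(BJ)/def2-SVP raises the barrier, counted from the separated molecules, by 6.5 kcal/mol.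

Now the barriers themselves, level by level, in that same order. In the calculation, one set of structures, the saddle point and the minima on both sides as optimised at B3LYP-D3(BJ)/def2-SVP, gives a barrier in electronic energy above the separated molecules in the gas phase of 19.5 kcal/mol at B3LYP-D3(BJ)/def2-SVP, 18.4 kcal/mol at B3LYP-D3(BJ)/6-31G(d), 24.5 kcal/mol at M06-2X/6-311+G(d,p) and 26.0 kcal/mol at ωB97M-V/def2-TZVP.

Then the reaction energies, in the same order of levels. The geometry's own level has a -26.6 kcal/mol reaction energy at B3LYP-D3(BJ)/def2-SVP in the gas phase, in electronic energy, between the separate, relaxed molecules of the two sides. Next comes a -26.9 kcal/mol reaction energy at B3LYP-D3(BJ)/6-31G(d)//B3LYP-D3(BJ)/def2-SVP in the gas phase, in electronic energy, between the separate, relaxed molecules of the two sides. The two remaining levels stand at a -30.0 kcal/mol reaction energy at M06-2X/6-311+G(d,p)//B3LYP-D3(BJ)/def2-SVP in the gas phase, in electronic energy, between the separate, relaxed molecules of the two sides and a -28.8 kcal/mol reaction energy at ωB97M-V/def2-TZVP//B3LYP-D3(BJ)/def2-SVP in the gas phase, in electronic energy, between the separate, relaxed molecules of the two sides.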